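`O=S(=O)(c1ccccc1)[CH:1]=[N+:7]=[N-:6].CO[C:3]#[CH:2]>>CO[C:3]1=[CH:2][N:6]=[N:7][C@H:1]1S(=O)(=O)c1ccccc1`

`O=S(=O)(c1ccccc1)[CH:1]=[N+:7]=[N-:6].C[C:3]#[CH:2]>>C[C:3]1=[CH:2][N:6]=[N:7][C@@H:1]1S(=O)(=O)c1ccccc1`

Each of the two reactions drawn here, read from left to right, is a 1,3-dipolar cycloaddition of a diazo compound to an alkyne.

The single change between the two structures lies on C3 of the alkyne: the methoxy member carries a methoxy group there, bonded through its oxygen, and the methyl member carries a methyl group, bonded through its carbon. The diazo partner in both members is phenylsulfonyl diazomethane. Its C1 bears one hydrogen and the sulfur of the phenylsulfonyl group, and it is double-bonded to N7, the central nitrogen of the diazo unit, which ends in N6. The alkyne partner is methoxyacetylene in the methoxy member and propyne in the methyl member. Its triple bond joins the substituted carbon C3 to the terminal carbon C2, which bears a hydrogen. In both reactions two bonds form, C1-C3 and N6-C2, and no bond breaks. C1-N7 drops to a single bond, and C3-C2 drops to a double bond. The changed group sits on an atom that gains a bond. Each product is a ring of five atoms, C1, C3, C2, N6 and N7, with C3-C2 and N6-N7 as its double bonds. C1 is the one saturated ring carbon and holds the hydrogen and the phenylsulfonyl group. C2 keeps its hydrogen, and C3 keeps the methoxy group in the methoxy member and the methyl group in the methyl member.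

Two barriers that lie 1.0 kcal/mol or less apart count as too close to call; either member's barrier starts from the separated molecules; the kind of energy and the level stay the same throughout: electronic energy, at B3LYP-D3(BJ)/def2-SVP; the geometries come from the gas phase for both media. The methoxy member comes to a barrier of 11.0 kcal/mol in the gas phase, the methyl member to one of 13.1 kcal/mol, a gap of 2.1 kcal/mol with the methoxy member as the lower. For the methoxy member the barrier in a conductor-like polarizable continuum model of acetonitrile is 13.3 kcal/mol, for the methyl member it is 15.9 kcal/mol, a gap of 2.6 kcal/mol with the methoxy member as the lower. With the change of medium the methoxy member's barrier moves by +2.3 kcal/mol and the methyl member's by +2.8 kcal/mol; with its sign, as the methyl member's barrier less the methoxy member's, the gap reads +2.1 kcal/mol and then +2.6 kcal/mol: a move of 0.5 kcal/mol. For the 326 pairs counted in this class, which 312 reactions make up, a gap moves by 0.6 kcal/mol in the median where a barrier moves by 1.5 kcal/mol (sizes alone), and by 1.4 kcal/mol or less in eight pairs of ten; the order that is called in the gas phase, in 225 pairs, stands in the conductor-like model of acetonitrile in 203, is turned round in 1 and is too close to call in 21; the count takes in this pair too. As for a further pair of this class, the gap in the gas phase carries over to the conductor-like model of acetonitrile as it is, within 1.4 kcal/mol in eight cases of ten; against a gap's 0.6 kcal/mol, a barrier's own median move is 1.5 kcal/mol: twice as much or more; these numbers are on the change of medium alone, not on how true the continuum model is. Worked on this pair: a move of 0.5 kcal/mol, within the allowance of 1.4 kcal/mol; the pair's order holds: the methoxy member has the lower barrier in the gas phase and in the conductor-like model of acetonitrile.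

How often such an estimate holds was counted on some computed cases of the class; for further cases it may hold less often.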